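Take a look at the step on the board: `[C@H]12[C@]([C@@](CC1)(C)[C@H:7]([CH2:2]2)[O:8][C:1](=[O:3])C)(C)CC/C=C(/C)CO>>[C:1]([OH:3])(=[O:8])C.C(=C(/CO)C)/CC[C@@]1(C)[C@@H]2[CH:2]=[CH:7][C@]1(CC2)C`. What strikes you on a first look? At first sight the forecaster pictured one concerted step inside a single molecule. The reaction is a loss of acetic acid from an acetate.

Now read the labels with me. C7 bears the ester oxygen O8, C1 is the acetyl carbon with its carbonyl oxygen O3, and C2, joined to C7, bears H2. Two bonds break, O8-C7 and C2-H2, and one forms, O3-H2. In the products C1-O3 becomes single, C1-O8 becomes double, and C7-C2 becomes a double bond inside the bicyclic frame.

What would set the height of the barrier? The forecaster expected O8-C7 to stretch ahead of the other changing bonds, and it pictured substantial cationic character at C7. The forecaster judged that the quaternary bridgehead carbon beside C7 would give that centre some support. The forecaster assumed that the bicycle would hold the departing oxygen and H2 almost eclipsed, which would suit the step at no torsional cost. Against this, the forecaster expected the frame to resist as C7 and C2 flattened, and it expected part of that cost at the saddle point. The forecaster concluded that the two effects would roughly cancel, so the barrier should lie close to that of an ordinary secondary acetate.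

And the lengths at the transition state? The forecaster inferred that the cationic character at a secondary centre would leave O8-C7 clearly long but short of fully broken. The forecaster expected H2 roughly central between C2 and O3 and slightly nearer O3, since that basic oxygen would pull it strongly.

So what does the calculation say? Geometries and energies come from OrbMol v2, which is a neural network potential. The potential mimics ωB97M-V with def2-TZVPD. Each electronic energy holds a correction from a small network trained on related steps at the potential's target DFT level. Values are gas-phase electronic energy, counted from the path's first minimum.

How high is the climb? The step comes out with a 50.2 kcal/mol barrier. The blind forecast of 47.0 kcal/mol for the barrier ended up 3.2 kcal/mol too low. And what is the balance of the whole step? You can read it as a 17.5 kcal/mol reaction energy between the path's two minima, where the products stay together as one complex. The barrier comes from a single initial conformer.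

Now for the geometry, and you can begin with O8-C7. The optimised structures have O8-C7 at 1.44 Å at the start of the path and an O8-C7 distance of 2.09 Å in the transition state. The forecast of 2.10 Å for O8-C7 came out 0.01 Å too long.

Turn now to H2 and its carbon. Here you find C2-H2 of length 1.09 Å in the path's first minimum and a C2-H2 distance of 1.32 Å in the transition structure.

How far have the bonds changed at the saddle point? The bond orders are Wiberg's, by GFN2-xTB. The three bonds that break or form carry an O8-C7 bond order of 0.25 in the transition structure, a C2-H2 bond order of 0.46 and an O3-H2 bond order of 0.35. Inside the acetate unit you see a C1-O3 bond order of 1.39 and a C1-O8 bond order of 1.52. Between the two ring carbons the computation yields a C7-C2 bond order of 1.38.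

That leaves the oxygen that takes H2. What distances does it show? You read an O3-H2 distance of 0.98 Å at the path's product end and an O3-H2 distance of 1.32 Å at the transition state. The forecast of 1.27 Å for O3-H2 lay 0.05 Å too short. Electronic energies include no zero-point energy, and a hydrogen moves in this step.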